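Question: for the rearrangement `[H]/N=[C:7]1\[NH:8][C:9]1(NO)[CH:5]=C>>[H]/N=[C:7]([CH:5]=C)\[C:9](NO)=[N:8]\[H]`, what did a forecast made from the structures alone say about the barrier, the changing bonds and the position of the transition state, and what does the calculation give?

The forecaster could see the two drawn structures, the list of bonds that change, the level and the medium; it could see no number of the calculation. The reactant `[H]/N=[C:7]1\[NH:8][C:9]1([CH:5]=C)NO` holds a three-membered ring of C7, N8 and C9. C7 carries an exocyclic imine group, and C9 carries the vinyl group through C5 as well as the hydroxylamino group. The product `[H]/N=[C:7]([CH:5]=C)\[C:9](=[N:8]\[H])NO` is an open chain. Between the two pictures C7-C5 forms, C9-C5 breaks and C7-N8 breaks, and C9-N8 rises to a double bond. The four reacting atoms C5, C7, N8 and C9 make up a ring of four at the transition state.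

The forecaster reasoned that opening the small ring and gaining a new carbon-nitrogen double bond in a conjugated chain should make the product lie far below the reactant. From this it expected a transition state that would look like the reactant. The bond from C9 to the vinyl carbon was expected to be only a little stretched, and the new bond to C7 was expected to be still long. The forecaster thought that the vinyl group should migrate well, since its pi system could bridge the two carbons. It reasoned that the hydroxylamino nitrogen could support C9 and that the exocyclic imine could support C7. The forecaster concluded that the barrier should stay in a middle range, though it thought that the breaking of two sigma bonds at once would keep it from being small.

Now the calculation, geometry before energy. The saddle point shows C7-C5 at 2.03 Å and C9-C5 at 1.80 Å and C7-N8 at 2.40 Å at the transition state. For what follows, by bond order is meant the Wiberg bond order in the IAO basis, by charge the IAO charge, at B3LYP-D3(BJ)/def2-SVP on the data set's geometries. On how far each bond has come: C7-C5 has made 35% of its change in bond order at the transition state, C9-C5 has made 49% of its change in bond order, and C7-N8 has made 82% of its change in bond order. The ring bond stands apart from the two bonds of the migrating carbon: at the transition state, C7-N8 is further along than C7-C5, and at the transition state, C7-N8 is further along than C9-C5. For the fourth changing bond the calculation gives a C9-N8 bond order of 1.37 at the transition state. Over the whole set, on average the three forming and breaking bonds stand at 55% of their change in bond order, and the calculation gives a synchronicity of 0.76 at the transition state.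

For the energies, the level is B3LYP-D3/TZVP in the gas phase and the energies are given in electronic energy, unless something else is named; a barrier is counted from the reactant as the data set optimised it on its own. The saddle point and the energies, at B3LYP-D3/TZVP, come from the RGD1 data set, which assigned the saddle point to this reaction with a trained classifier and reports no path followed from it at a DFT level; ours, on the data set's geometries, are the bond orders and charges, at B3LYP-D3(BJ)/def2-SVP. The calculation gives a barrier of 66.1 kcal/mol in electronic energy at B3LYP-D3/TZVP in the gas phase (above the reactant as the data set optimised it on its own). Between the two sides it gives a -32.3 kcal/mol reaction energy in electronic energy at B3LYP-D3/TZVP in the gas phase (between the molecules of the two sides, each as the data set optimised it on its own). For the way back it gives a reverse barrier in electronic energy at B3LYP-D3/TZVP in the gas phase (above the product as the data set optimised it on its own) that comes to 98.4 kcal/mol.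

The verdicts, item by item. On the forming bond: the blind forecast of 2.05 Å for C7-C5 at the transition state came out 0.02 Å too long, which counts as a hit. On the breaking bond of the vinyl carbon: the forecast of 1.85 Å for C9-C5 came out 0.05 Å too long, which counts as a hit. On the position of the saddle point: the blind forecast that the transition state would be early does not hold: the transition state is central. On the barrier: the blind forecast of 30.0 kcal/mol for the barrier in electronic energy at B3LYP-D3/TZVP in the gas phase (above the reactant as the data set optimised it on its own) came out 36.1 kcal/mol too low.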